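`Fc1ccc([N:9]=[N+:2]=[N-:5])cc1.C/[CH:7]=[CH:8]\CC#N`

The question is what exchanging the cyanomethyl group on C8 for a trifluoromethoxy group does to the addition of an aryl azide across a cis alkene. In the cyanomethyl member, `Fc1ccc([N:9]=[N+:2]=[N-:5])cc1.C/[CH:7]=[CH:8]\CC#N>>C[C@@H:7]1[N:9](c2ccc(F)cc2)[N:2]=[N:5][C@@H:8]1CC#N`, N9 of the azide carries the fluorophenyl ring, C7 carries a methyl group, and C8 carries the cyanomethyl group through its methylene carbon. The trifluoromethoxy member uses the same azide with the alkene `C/[CH:7]=[CH:8]\OC(F)(F)F`, which has an oxygen bound directly to C8. The varied group sits on an atom that gains a bond. In the drawing, N5-C8 and N9-C7 form, C7-C8 drops to a single bond, and N9-N2 drops to a single bond.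

The forecaster reasoned that the cyano group could not conjugate with the double bond from one carbon away. The cyanomethyl alkene should behave like an ordinary cis-dialkyl alkene and should be sluggish toward the azide. The forecaster expected the oxygen on C8 to keep some conjugation with the double bond. The trifluoromethyl group should lower the acceptor orbital of the alkene by induction. The forecaster expected a strongly polarized alkene from these two effects. That polarization should let the two new bonds form to different extents and improve overlap with both frontier orbitals of the azide. The forecaster concluded that the trifluoromethoxy member would have the lower barrier, and it guessed a size for the gap.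

Unless something else is named, barriers are counted from the separated molecules and given in electronic energy, in the gas phase, at ωB97M-V/def2-TZVP//B3LYP-D3(BJ)/def2-SVP. The blind forecast that the trifluoromethoxy member would have the lower barrier does not hold: the barrier in electronic energy above the separated molecules at ωB97M-V/def2-TZVP//B3LYP-D3(BJ)/def2-SVP in the gas phase for the cyanomethyl member, 17.3 kcal/mol, is lower than that for the trifluoromethoxy member, 22.0 kcal/mol. On the size of the gap, the blind forecast of 2.0 kcal/mol for the gap by which the trifluoromethoxy member would lie below the other, both barriers taken in electronic energy above the separated molecules at ωB97M-V/def2-TZVP//B3LYP-D3(BJ)/def2-SVP in the gas phase, came out 6.7 kcal/mol too large. Going from one member to the other, the barrier in electronic energy above the separated molecules at ωB97M-V/def2-TZVP//B3LYP-D3(BJ)/def2-SVP in the gas phase of the trifluoromethoxy member lies 4.7 kcal/mol above that of the cyanomethyl member.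

Now the two transition states, where by bond order is meant the Wiberg bond order in the IAO basis, by charge the IAO charge, at B3LYP-D3(BJ)/def2-SVP. The transition state is early in both members. The group stands on C8, and the next atom to ask about is C8 itself. At that carbon, the charge on C8 at the transition state of the cyanomethyl member, -0.15 e, is more negative than that at the transition state of the trifluoromethoxy member, 0.03 e. Elsewhere in the forming ring, the two members are about the same in the mean share of their change in bond order that the two forming bonds have made, the charge on N9, the charge on N5, the charge on C7 and the synchronicity, all at the transition state.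

The products are drawn as `C[C@H]1[C@@H](CC#N)N=NN1c1ccc(F)cc1` and `C[C@H]1[C@@H](OC(F)(F)F)N=NN1c1ccc(F)cc1`. For the whole step, the reaction energy in electronic energy between the separate, relaxed molecules of the two sides at ωB97M-V/def2-TZVP//B3LYP-D3(BJ)/def2-SVP in the gas phase for the cyanomethyl member, -32.3 kcal/mol, is lower than that for the trifluoromethoxy member, -29.3 kcal/mol. A second pair of barriers stands beside the first: the barrier in electronic energy above the separated molecules at B3LYP-D3(BJ)/def2-SVP in the gas phase for the cyanomethyl member, 10.7 kcal/mol, is lower than that for the trifluoromethoxy member, 15.7 kcal/mol.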